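Which groups sit at the reacting atoms? In `C[N-:7][N+:3]#[C:6]C(F)(F)F`, a trifluoromethyl group stands on C6 and a methyl group on N7, while N3, between C6 and N7, carries no substituent. N7 bears the formal negative charge, N3 bears the formal positive charge, and C6-N3 is drawn as a triple bond. In `COC[CH:8]=[CH2:4]`, C8 carries a hydrogen and a methoxymethyl group, C4 is a methylene end, and C8-C4 is drawn as a double bond.

What do these two molecules give? The product is `COC[C@@H:8]1[C:6](C(F)(F)F)=[N:3][N:7](C)[CH2:4]1`. The step drawn here, read from left to right, is a 1,3-dipolar cycloaddition of a nitrile imine to an alkene.

Which bonds are new on the product side? C6-C8 forms, between the carbon with the trifluoromethyl group and the carbon with the methoxymethyl group. N7-C4 forms, between the methylated nitrogen and the methylene carbon. The product has a five-membered ring of C8, C6, N3, N7 and C4.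

Which bonds are gone? No bond is drawn as broken outright. C8-C4 drops to a single bond, and C6-N3 is drawn double in the product. The product bears no formal charges.

What is new at C8? It is a stereocentre, drawn with one configuration.

The comparison is of electronic energies in the gas phase; by reaction energy is meant the difference between the separate, relaxed molecules of the two sides; only the level of the energy changes: the geometries are those of B3LYP-D3(BJ)/def2-SVP. This step's reaction energy reads -71.8 kcal/mol at B3LYP-D3(BJ)/def2-SVP and -63.0 kcal/mol at B3LYP-D3(BJ)/def2-TZVP: the reaction energy shifts by +8.8 kcal/mol. Over 323 counted steps of this class, shifts run from +5.8 kcal/mol to +9.1 kcal/mol in eight cases of ten, with a median of +6.8 kcal/mol; this step, one of those counted, lies inside that span. Given a further step of the class, the reaction energy at B3LYP-D3(BJ)/def2-TZVP is estimated as the one at B3LYP-D3(BJ)/def2-SVP plus 6.8 kcal/mol; the margin is 2.3 kcal/mol (how far the span above reaches from its median); the margin is on the shift between the two levels alone, not on how accurate either level is. This step by the rule: -71.8 kcal/mol plus 6.8 kcal/mol comes to -65.0 kcal/mol; the value computed at B3LYP-D3(BJ)/def2-TZVP is -63.0 kcal/mol; the difference, 2.0 kcal/mol, is inside the margin. B3LYP-D3(BJ)/def2-TZVP puts this step's reaction energy too high: on the same geometries ωB97M-V/def2-TZVP gives -74.7 kcal/mol.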